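Two bonds concern us in `CC[N+:3](C)([O-:4])[CH3:6]>>CC[N:3](C)[O:4][CH3:6]`: C6-O4 forms and C6-N3 breaks. Let us read the left side slowly. N3 carries four groups: an ethyl group, a methyl group that stays on nitrogen, the methyl carbon C6, and O4. The drawing gives N3 a formal plus charge and O4 a formal minus charge. On the right side N3 carries three groups, the ethyl group, the remaining methyl group and O4, and O4 now holds C6, with both formal charges gone. So one methyl group travels from nitrogen to oxygen, and the reacting atoms are C6, N3 and O4.

The saddle point and the minima on both sides are optimised at B3LYP-D3(BJ)/def2-SVP, the geometry's own level. We take M06-2X/def2-TZVP and ωB97M-V/def2-TZVP as single points on those geometries. How high is this saddle point? How much does its height change at each of the other two levels? And what energy separates the two ends of the path?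

For all that comes, barriers are counted from the minimum at the reactant end of the path; unless something else is named they are given in electronic energy, in the gas phase, at B3LYP-D3(BJ)/def2-SVP.

We take the shifts before the heights, one level after the other. Going from B3LYP-D3(BJ)/def2-SVP to M06-2X/def2-TZVP//B3LYP-D3(BJ)/def2-SVP, in electronic energy in the gas phase, raises the barrier, counted from the minimum at the reactant end of the path, by 6.1 kcal/mol. For the second single-point level, going from B3LYP-D3(BJ)/def2-SVP to ωB97M-V/def2-TZVP//B3LYP-D3(BJ)/def2-SVP, in electronic energy in the gas phase, raises the barrier, counted from the minimum at the reactant end of the path, by 3.3 kcal/mol.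

With both shifts on the board, we write down the heights themselves, in the same order of levels, beginning from the geometry's own. For this saddle point, the barrier in electronic energy above the minimum at the reactant end of the path in the gas phase, always with the saddle point and the minima on both sides as optimised at B3LYP-D3(BJ)/def2-SVP, comes to 57.0 kcal/mol at B3LYP-D3(BJ)/def2-SVP, 63.1 kcal/mol at M06-2X/def2-TZVP and 60.2 kcal/mol at ωB97M-V/def2-TZVP.

The two ends of the path hold the same atoms, joined differently, and their separation is our last question. We begin with a reaction energy of -16.1 kcal/mol in electronic energy between the minima at the two ends of the path at B3LYP-D3(BJ)/def2-SVP in the gas phase. Next on the board comes a reaction energy of -10.7 kcal/mol in electronic energy between the minima at the two ends of the path at M06-2X/def2-TZVP//B3LYP-D3(BJ)/def2-SVP in the gas phase. The final entry is a reaction energy of -11.4 kcal/mol in electronic energy between the minima at the two ends of the path at ωB97M-V/def2-TZVP//B3LYP-D3(BJ)/def2-SVP in the gas phase.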